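Let us put on the board what the forecaster could see and what stayed hidden from it. It had the two drawn structures, the list of bonds that change, the level and the medium. It had no energy, no length and no bond order from the calculation.

The starting ring is `[H]/[N:2]=[C:8]1/[C:9](=O)O[CH:1]=[C:7]1C`. Going round it we meet C8, C9, the ring oxygen, C1 and C7. C8 carries the exocyclic imine nitrogen N2, C9 carries the carbonyl oxygen, and C7 carries the methyl group. The product is `C[C:7]([CH:1]1O[C:9]1=O)=[C:8]=[NH:2]`. C9 keeps its bond to the ring oxygen throughout. The C9-C8 bond breaks and the C9-C1 bond forms, so C9, C1 and the oxygen close a small ring of three atoms. What is left of the old ring hangs on C1 as a chain running through C7 and C8 to N2.

Now the forecaster's line of thought. The forecaster pictured C9 sliding from C8 over to C1 while hinged on the oxygen. It reasoned that a conjugated ring would be traded for a very small lactone ring and a cumulated chain, and that the product should therefore lie high above the reactant. The forecaster saw nothing in the methyl group or in the nitrogen that would ease this. From that energy gap it inferred that the transition state should look like the product. It expected the new bond to be close to made and the old one to be clearly stretched at that point. For the barrier the forecaster combined the cost of building the small ring with the cost of bending C9 round the oxygen toward C1.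

We turn to the optimised saddle point and begin with the geometry. The forming contact appears as C9-C1 measuring 1.80 Å at the transition state. On that distance, the forecast of 1.90 Å for C9-C1 was 0.10 Å too long, which counts as a hit. The bond that is given up appears as C9-C8 measuring 2.13 Å, and the forecast of 2.10 Å for C9-C8 was 0.03 Å too short, which counts as a hit.

Next we ask how far the two bonds have come, and for that we need a convention: by bond order is meant the Wiberg bond order in the IAO basis, by charge the IAO charge, at B3LYP-D3(BJ)/def2-SVP. In the calculation, C9-C1 has covered 51% of the way to its product bond order at the transition state, and C9-C8 has covered 68% of the way to its product bond order. Averaging over the pair, the two forming and breaking bonds have made 59% of their change in bond order on average. As to where the saddle point sits on the path, the blind forecast that the transition state would be late does not hold: this is a central transition state.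

The two neighbours in the chain deserve a look as well. There we find C8-C7 with a bond order of 1.42 at the transition state and C7-C1 with a bond order of 1.31. The motion across the top belongs to a single imaginary frequency of 838i cm-1, and the path runs in one stage.

What remains is the height. For the energies, the level is M06-2X/def2-TZVP//B3LYP-D3(BJ)/def2-SVP in the gas phase and the energies are given in electronic energy, unless something else is named; a barrier is counted from the minimum at the reactant end of the path. Between the two ends we have a reaction energy in electronic energy between the minima at the two ends of the path at M06-2X/def2-TZVP//B3LYP-D3(BJ)/def2-SVP in the gas phase that comes to 38.2 kcal/mol. The climb to the saddle point comes out as a barrier of 89.4 kcal/mol in electronic energy above the minimum at the reactant end of the path at M06-2X/def2-TZVP//B3LYP-D3(BJ)/def2-SVP in the gas phase. The blind forecast of 55.0 kcal/mol for the barrier in electronic energy above the minimum at the reactant end of the path at M06-2X/def2-TZVP//B3LYP-D3(BJ)/def2-SVP in the gas phase was 34.4 kcal/mol too low.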